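In `CO[C:5](=[CH2:9])[O:3][CH2:4]/[CH:8]=[CH:1]/c1ccncc1>>CO[C:5]([CH2:9][C@H:1](c1ccncc1)[CH:8]=[CH2:4])=[O:3]`, a methoxy group sits on C5, which also bears O3 and the methylene end C9, and a pyridine ring, attached through the carbon opposite its nitrogen, sits on C1. Between O3 and C1 stand the methylene C4 and then C8, with a double bond from C8 to C1. Comparing the two sides of the drawing, one new bond and one lost bond appear: C9-C1 forms and O3-C4 breaks. C5-O3 rises to a double bond, giving the carbonyl of the ester group in the product, and C9-C5 drops to a single bond. C8-C1 drops to a single bond as well, and C4-C8 rises to a double bond, which leaves a vinyl group on C1 beside the pyridine ring. As drawn, from left to right, this step is a Claisen-type [3,3]-sigmatropic rearrangement of an allyl vinyl or allyl aryl ether, sulfide or amine.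

The saddle point and the minima on both sides were optimised at B3LYP-D3(BJ)/def2-SVP, and at that saddle point the reacting atoms form a ring of six atoms with a boat shape. Every other level named below is a single point on those geometries. How high is the barrier at each level? What reaction energy belongs to each? By how much does each barrier differ from the one at the geometry's own level, and what does the dispersion term contribute there?

Unless something else is named, an energy here is an electronic energy at B3LYP-D3(BJ)/def2-SVP in the gas phase and a barrier is counted from the reactant at its lowest located minimum. The geometry's own level comes to a barrier of 21.0 kcal/mol above the reactant at its lowest located minimum, in electronic energy at B3LYP-D3(BJ)/def2-SVP in the gas phase. The opening single point on these structures gives a barrier of 24.8 kcal/mol above the reactant at its lowest located minimum, in electronic energy at B3LYP/def2-SVP//B3LYP-D3(BJ)/def2-SVP in the gas phase. Next stands a barrier of 23.2 kcal/mol above the reactant at its lowest located minimum, in electronic energy at PBE0-D3(BJ)/def2-TZVP//B3LYP-D3(BJ)/def2-SVP in the gas phase. A further single point supplies a barrier of 28.3 kcal/mol above the reactant at its lowest located minimum, in electronic energy at M06-2X/def2-TZVP//B3LYP-D3(BJ)/def2-SVP in the gas phase. Then comes a barrier of 26.4 kcal/mol above the reactant at its lowest located minimum, in electronic energy at ωB97X-D/def2-TZVP//B3LYP-D3(BJ)/def2-SVP in the gas phase. The series closes with a barrier of 25.4 kcal/mol above the reactant at its lowest located minimum, in electronic energy at ωB97X-D/6-311+G(d,p)//B3LYP-D3(BJ)/def2-SVP in the gas phase.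

Now the reaction energies, taken in the same sequence of levels. The geometry's own level assigns the step a -30.0 kcal/mol reaction energy between the reactant and the product, each at its lowest located minimum, in electronic energy at B3LYP-D3(BJ)/def2-SVP in the gas phase. The opening single point assigns it a -28.5 kcal/mol reaction energy between the reactant and the product, each at its lowest located minimum, in electronic energy at B3LYP/def2-SVP//B3LYP-D3(BJ)/def2-SVP in the gas phase. Next stands a -31.5 kcal/mol reaction energy between the reactant and the product, each at its lowest located minimum, in electronic energy at PBE0-D3(BJ)/def2-TZVP//B3LYP-D3(BJ)/def2-SVP in the gas phase. A further single point supplies a -29.3 kcal/mol reaction energy between the reactant and the product, each at its lowest located minimum, in electronic energy at M06-2X/def2-TZVP//B3LYP-D3(BJ)/def2-SVP in the gas phase. Then comes a -33.3 kcal/mol reaction energy between the reactant and the product, each at its lowest located minimum, in electronic energy at ωB97X-D/def2-TZVP//B3LYP-D3(BJ)/def2-SVP in the gas phase. The series closes with a -35.1 kcal/mol reaction energy between the reactant and the product, each at its lowest located minimum, in electronic energy at ωB97X-D/6-311+G(d,p)//B3LYP-D3(BJ)/def2-SVP in the gas phase.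

What remains is the barrier measured against the geometry's own level. The dispersion term comes in here as a piece of that level: at B3LYP-D3(BJ)/def2-SVP, in electronic energy, the D3(BJ) dispersion term lowers the barrier, counted from the reactant at its lowest located minimum, by 3.8 kcal/mol. For the next single point, from B3LYP-D3(BJ)/def2-SVP to PBE0-D3(BJ)/def2-TZVP//B3LYP-D3(BJ)/def2-SVP the barrier, counted from the reactant at its lowest located minimum, rises by 2.2 kcal/mol; both barriers are in electronic energy in the gas phase. Turning to the following one, from B3LYP-D3(BJ)/def2-SVP to M06-2X/def2-TZVP//B3LYP-D3(BJ)/def2-SVP the barrier, counted from the reactant at its lowest located minimum, rises by 7.3 kcal/mol; both barriers are in electronic energy in the gas phase. With the triple-zeta basis of the remaining pair, from B3LYP-D3(BJ)/def2-SVP to ωB97X-D/def2-TZVP//B3LYP-D3(BJ)/def2-SVP the barrier, counted from the reactant at its lowest located minimum, rises by 5.4 kcal/mol; both barriers are in electronic energy in the gas phase. For the closing level of the series, from B3LYP-D3(BJ)/def2-SVP to ωB97X-D/6-311+G(d,p)//B3LYP-D3(BJ)/def2-SVP the barrier, counted from the reactant at its lowest located minimum, rises by 4.4 kcal/mol; both barriers are in electronic energy in the gas phase.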